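The forecaster thought of a very reactive dipole on seeing `[CH2:3]=[O+:9][O-:6].CC(=O)O[CH:8]=[CH2:7]>>CC(=O)O[C@@H:8]1[CH2:3][O:9][O:6][CH2:7]1`, and it reasoned that a small frontier orbital gap should mean a small electronic barrier. As drawn, from left to right, this step is a 1,3-dipolar cycloaddition of a carbonyl oxide to an alkene. Partner A is `[CH2:3]=[O+:9][O-:6]`, which bears C3, O6 and O9, and partner B is `[CH2:7]=[CH:8]OC(C)=O`, which bears C7 and C8.

Let us read the drawing slowly before we go on. On the left, C3 carries a double bond to O9, O9 bears the formal positive charge, and the terminal oxygen O6 bears the negative one. In the alkene, C8 carries the acetoxy group, and C7 is a plain methylene end. Two bonds form, C3-C8 and O6-C7. C3-O9 and C8-C7, drawn double on the left, each drop to a single bond. The drawn product is a five-membered ring that contains the oxygen-oxygen link and carries the acetoxy group on one of its carbons.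

Now we follow the forecaster's line of thought. The forecaster reasoned that the ester oxygen on C8 should push electron density into the alkene and toward C7. It reasoned that C7 would then meet the terminal oxygen O6 and miss the electrophilic carbon C3. The forecaster concluded that the donor-acceptor matching would be used only in part, which should leave the barrier somewhat above the lowest possible for this pair. The forecaster expected a large entropy cost for bringing two molecules into a tight cyclic arrangement, and it judged that this cost would come on top of the small electronic barrier. The forecaster thought that C3-C8 at the substituted carbon should lag. It reasoned that O6-C7 at the unsubstituted methylene should be the more advanced bond. Both distances should stay long against the final ring bonds. The small electronic barrier and a strongly exothermic ring closure should place the transition state early.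

Now we turn to the calculation, and we follow the exo transition state. The path runs in one stage. How far apart are the reacting ends at the saddle point? We begin with the carbon-carbon contact, where the optimised structure has a C3-C8 distance of 2.38 Å at the transition state. The forecast of 2.30 Å for C3-C8 came out 0.08 Å too short, which counts as a hit. Then the oxygen end: here the saddle point shows an O6-C7 distance of 2.31 Å. The forecast of 2.10 Å for O6-C7 came out 0.21 Å too short. For scale, the other end of the path has a C3-C8 distance of 1.54 Å at the product end of the path and an O6-C7 distance of 1.42 Å.

To say how far the bonds have come, we need a yardstick on the board. The charges are IAO charges and the bond orders are of Wiberg's kind, in the IAO basis, at B3LYP-D3(BJ)/def2-SVP. For the new bonds, the bond order of C3-C8 at the transition state, 0.23, and that of O6-C7, 0.23, are about the same. The bonds drawn double on the left stand at C3-O9 with a bond order of 1.41 at the transition state and C8-C7 with a bond order of 1.66. Counted along the whole journey to the ring, C3-C8 has made 21% of its change in bond order, and O6-C7 has made 20% of its change in bond order. C3-C8 and O6-C7 are about equally far along at the transition state. The two forming bonds have made 21% of their change in bond order on average at the transition state. The blind forecast that the transition state would be early holds: the transition state is early.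

What about the electrons passing between the two molecules? Partner A has taken up 0.05 e of charge at the transition state, and partner B has given up 0.05 e of charge at the transition state. We write the frontier levels up in pairs. Partner B offers the HOMO of partner B at -7.0 eV at B3LYP-D3(BJ)/def2-SVP, and partner A offers the LUMO of partner A at -2.6 eV at B3LYP-D3(BJ)/def2-SVP. The reverse pairing uses the HOMO of partner A at -6.7 eV at B3LYP-D3(BJ)/def2-SVP and the LUMO of partner B at -0.5 eV at B3LYP-D3(BJ)/def2-SVP. On these pairings, the gap from the HOMO of partner B to the LUMO of partner A at B3LYP-D3(BJ)/def2-SVP, 4.4 eV, is smaller than the gap from the HOMO of partner A to the LUMO of partner B at B3LYP-D3(BJ)/def2-SVP, 6.2 eV.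

That brings us to the energies. Barriers are counted from the separated molecules; unless something else is named they are given in free energy (low modes after Grimme, 1 atm), in the gas phase, at ωB97M-V/def2-TZVP//B3LYP-D3(BJ)/def2-SVP. What does it cost to bring each partner into shape? The electronic distortion energy of partner A at B3LYP-D3(BJ)/def2-SVP in the gas phase, 4.1 kcal/mol, is larger than that of partner B, 2.9 kcal/mol. Once the pair is in place, the calculation finds an electronic interaction energy of -12.5 kcal/mol between the two distorted partners at the transition state at B3LYP-D3(BJ)/def2-SVP in the gas phase. For the complete step we write down a -52.5 kcal/mol reaction energy in free energy (low modes after Grimme, 1 atm) between the separate, relaxed molecules of the two sides at ωB97M-V/def2-TZVP//B3LYP-D3(BJ)/def2-SVP in the gas phase.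

Last comes the height of the climb. With the saddle point and the minima on both sides kept as optimised at B3LYP-D3(BJ)/def2-SVP, the barrier in free energy (low modes after Grimme, 1 atm) above the separated molecules in the gas phase comes to 8.7 kcal/mol at B3LYP-D3(BJ)/def2-SVP, 11.1 kcal/mol at M06-2X/6-311+G(d,p), 12.4 kcal/mol at M06-2X/def2-TZVP, 12.8 kcal/mol at ωB97X-D/6-311+G(d,p) and 12.0 kcal/mol at ωB97M-V/def2-TZVP. The blind forecast of 16.0 kcal/mol for the barrier in free energy (low modes after Grimme, 1 atm) above the separated molecules at ωB97M-V/def2-TZVP//B3LYP-D3(BJ)/def2-SVP in the gas phase came out 4.0 kcal/mol too high.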